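`C[C:2]#[N+:8][C-:1](c1ccc(Br)cc1)[CH:6]=[C:9](C)[CH3:7]`

Which bonds have to be made and broken in this step, and what can its barrier tell me?

The two bonds to look for are H7-C2, the one to be made, and H7-C7, the one to be broken, in `C[C:2]#[N+:8][C-:1](c1ccc(Br)cc1)[CH:6]=[C:9](C)[CH3:7]>>C/[CH:2]=[N:8]/[C:1](c1ccc(Br)cc1)=[CH:6]\[C:9](C)=[CH2:7]`. The step drawn here, read from left to right, is a [1,6] shift of hydrogen from a methyl group, cis to the dipole on the far carbon of the vinyl group, to the nitrile carbon of a C-vinyl nitrile ylide, giving a 2-azatriene.

Take the reactant atom by atom. C2 is the nitrile carbon: it bears a methyl group and is triply bonded to N8, and N8 carries the formal positive charge. C1, joined to N8, carries the formal negative charge and two substituents, a para-bromophenyl ring and the vinyl group. That vinyl group runs from C6, which bears one hydrogen, to C9 through a double bond. C9 bears two methyl groups, and C7 is the carbon of one of them, with H7 among its three hydrogens.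

Now read across to the product. H7 passes from C7 to C2. C2 then bears its methyl group and the former H7 and is doubly bonded to N8, and neither N8 nor C1 carries a formal charge any more. With H7 gone, C7-C9 rises to a double bond, and C7 is a methylene end. C9-C6 drops to a single bond. C6-C1 rises to a double bond, and C1 still bears the para-bromophenyl ring.

No structure was relaxed in a solvent model: each such model acts on the gas-phase geometries as they are; every barrier here is an electronic energy at B3LYP-D3(BJ)/def2-SVP; as its zero a barrier has the reactant at its lowest located minimum. From the gas phase to a conductor-like polarizable continuum model of acetonitrile this step's barrier goes from 10.7 kcal/mol to 11.5 kcal/mol, and the shift is +0.8 kcal/mol. Taking the 166 counted steps of the class together, a median shift of +1.2 kcal/mol is found, and a span of +0.8 kcal/mol to +1.5 kcal/mol for eight of ten; this step, itself counted, lies at the lower edge of that span. With a further step of the class in view, add 1.2 kcal/mol to its barrier in the gas phase to estimate the one in the conductor-like model of acetonitrile; the margin that goes with the estimate is 0.4 kcal/mol (so far does the span reach from its median); the margin tells how well the one medium's barrier can stand in for the other's, nothing on the continuum model's accuracy. This step's barrier by the rule is 10.7 kcal/mol plus 1.2 kcal/mol, which is 11.9 kcal/mol; the calculation in the conductor-like model of acetonitrile gives 11.5 kcal/mol; the gap, 0.4 kcal/mol, lies inside the margin; without the 1.2 kcal/mol of the rule the gap is 0.8 kcal/mol.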